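`C[C-:1]=[N+:5]=NN.[CH4:3]>>C[CH:1](/[N:5]=N\N)[CH3:3]`

As drawn, a carbon with a formal negative charge carries a methyl group and is doubly bonded to a positively charged nitrogen, which continues through a second nitrogen to an amino group; the other molecule is methane. C3-H3 breaks, C1-H3 forms and C1-C3 forms.

By name, partner A is `C[C-:1]=[N+:5]=NN`, which bears C1 and N5, and partner B is `[CH4:3]`, which bears C3 and H3. For the starting point of the path, where the path begins, the two partners lie side by side in one complex.

Reactant end of the path, transition state, product end: in that order, the Wiberg orders (IAO basis, at B3LYP-D3(BJ)/def2-SVP) of the bonds that change: C1-H3 0.00, 0.57, 0.92; C1-C3 0.00, 0.40, 1.00; C3-H3 0.98, 0.36, 0.00; C1-N5 2.07, 1.47, 0.98.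

C3-H3 is one of the four carbon-hydrogen bonds of methane, and C1-C3 joins the methane carbon to the carbon that is drawn with the negative charge. In the calculation, at the transition state C3-H3, which breaks, has gone through 63% of its change in bond order, the most among the bonds that form or break, and C1-C3, which forms, through 40%, the least.

The transition state has a single imaginary frequency of 1270i cm-1; of the stretching of the three forming and breaking bonds in that mode C3-H3 makes up the largest share, 77%.

In e, and once more in the order reactant end of the path, transition state, product end, the named atoms bear these IAO charges, at B3LYP-D3(BJ)/def2-SVP: N5 0.10, -0.09, -0.20; C1 -0.07, -0.08, -0.01; H3 0.12, 0.17, 0.09; C3 -0.54, -0.45, -0.39.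

N5 is the nitrogen drawn with the positive charge, placed between C1 and the second nitrogen of the chain. It is bonded to C1, one end of the C1-C3 bond, and has no bond to either end of C3-H3. On this atom the computed charges show that on the way to the transition state N5 has become more negative by 0.19 e: the largest such shift among the named atoms.

Methane brings in C3, H3 and three further hydrogen atoms that stay on C3. Counted over that whole molecule, partner B as a whole bears a net charge of +0.17 e at the transition state: it has given up that much negative charge to the other partner.

Of the whole shift in charge on the named atoms about half lies before the transition state.

For the insertion of C1 into the C3-H3 bond the calculation gives a 36.8 kcal/mol barrier in electronic energy above the separated molecules at ωB97M-V/def2-TZVP//B3LYP-D3(BJ)/def2-SVP in the gas phase.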